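Study note, the drawing to start from: `C[C:9](=[O:2])[CH2:7][B:6](Cl)Cl>>C[C:9]([O:2][B:6](Cl)Cl)=[CH2:7]`. Going through the reacting atoms one at a time. C9 is the carbonyl carbon of the ketone, and it carries a methyl group, unlabelled, which stands on C9 on both sides of the arrow. C7 is a methylene carbon with two hydrogens, joined to C9 on one side and to B6 on the other. B6 carries two chlorines, and in the reactant C7 is its remaining neighbour. O2 is the carbonyl oxygen, joined to C9 alone. No formal charge is drawn on any atom on either side. The reactant `CC(=O)CB(Cl)Cl` is a ketone with a dichloroboryl group on the carbon next to its carbonyl carbon. The product `C=C(C)OB(Cl)Cl` is an alkene with a methylene end, and its inner carbon carries the methyl group and an oxygen, and that oxygen carries the dichloroboryl group. As drawn, from left to right, this step is a 1,3-shift of boron from carbon to oxygen in an alpha-boryl ketone.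

Now the account of the step, bond by bond. One molecule goes in and one comes out. Each side counts three carbons, five hydrogens, one oxygen, one boron and two chlorines, which makes the two structures isomers. In this step B6-O2 forms and B6-C7 breaks. Those are the one bond that forms and the one that breaks. C7-C9 rises to a double bond, and C9-O2 drops to a single bond. C7 and O2 are both joined to C9, and boron goes from the one atom to the other. Neighbour by neighbour: B6 has three neighbours on each side, the two chlorines staying in place and the remaining neighbour being C7 in the reactant and O2 in the product. O2 has one neighbour in the reactant, C9, and two in the product, C9 and B6. C7 keeps its two hydrogens and its link to C9, and it ends up as the methylene end of the alkene. C9 has three neighbours on each side: the methyl carbon, O2 and C7. No hydrogen changes its carbon anywhere in the step.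

Energies are electronic, at B3LYP-D3(BJ)/def2-SVP in the gas phase, counted from the minimum at the reactant end of the path; how far a bond has come means the share made of its change in Wiberg bond order between the path's two ends. This step's barrier is 12.7 kcal/mol and its reaction energy -15.3 kcal/mol. At the saddle point B6-O2 measures 1.49 Å (bond order 0.78) and B6-C7 measures 1.90 Å (bond order 0.51). On the mean the two forming and breaking bonds have come 56% of their way at the saddle point; the 32 steps of its class computed alike show a median of 52%, eight of ten between 50% and 54%: this step lies over the upper end of that span. Cut in two at their median reaction energy, -14.0 kcal/mol, these steps stand so: the more downhill half has its saddle points at a median of 51%, the other half at 52%: within a point of each other: in this class the two halves do not part; this step is of the more downhill half. Its class beside two others computed alike, in the order of their median reaction energies; each gives that median and the median of how far the bonds have come at the saddle points: a 1,3-dipolar cycloaddition of a nitrile sulfide to an alkene, 662 steps: -34.8 kcal/mol, 27%; this step's class, 32 steps: -14.0 kcal/mol, 52%; a retro-Diels-Alder loss of an alkene from a bicyclooctadiene to an arene, 108 steps: -5.2 kcal/mol, 51%. In this step's class the bonds have come within 2 points of the class's median in eight of ten or more of the steps: so much to allow for on a next step of the class. At the more reliable ωB97M-V/def2-TZVP the median reaction energy for the 1,3-dipolar cycloaddition of a nitrile sulfide to an alkene would be about -45 kcal/mol in place of -34.8 kcal/mol.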